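I start with the structures. `[CH2:8]=[CH:5][C:3](=[CH2:2])OC` carries a methoxy group on C3. C3 is double-bonded to C2, a methylene end, and single-bonded to C5. C5 is double-bonded to C8, another methylene end. `O=C1[CH:7]=[CH:1]C(=O)C(Br)=C1` is a six-membered ring with two carbonyl groups. C1 and C7 are a double-bonded pair in that ring, each with one hydrogen, and each stands next to a carbonyl carbon. The bromine stands on the other ring double bond.

Now the changes. C8-C7 forms as a new bond. C2-C1 forms as a new bond. C5-C3 rises to a double bond. C8-C5 drops to a single bond. C3-C2 drops to a single bond. C7-C1 drops to a single bond. At the transition state the reacting atoms form a ring of six atoms, and the shape is endo.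

As drawn, from left to right, this step is a Diels-Alder reaction.

Two questions are open. How high is the barrier? And does that one saddle point carry one number, or several? I fix the convention now. Barriers are counted from the separated molecules; unless something else is named they are given in electronic energy, in the gas phase, at ωB97M-V/def2-TZVP//B3LYP-D3(BJ)/def2-SVP.

The calculation gives the step a barrier of 12.3 kcal/mol in electronic energy above the separated molecules at ωB97M-V/def2-TZVP//B3LYP-D3(BJ)/def2-SVP in the gas phase.

I note that and take the second question. The structures stay put, and I change only the level of the energy. With the saddle point and the minima on both sides kept as optimised at B3LYP-D3(BJ)/def2-SVP, the barrier in electronic energy above the separated molecules in the gas phase comes to 4.5 kcal/mol at B3LYP-D3(BJ)/def2-SVP, 8.9 kcal/mol at B3LYP-D3(BJ)/def2-TZVP, 9.1 kcal/mol at ωB97X-D/def2-SVP, 13.4 kcal/mol at ωB97X-D/def2-TZVP and 12.3 kcal/mol at ωB97M-V/def2-TZVP.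

That makes five numbers for one saddle point. Now I take the shifts one at a time, each counted from the level of the geometries.

Going from B3LYP-D3(BJ)/def2-SVP to B3LYP-D3(BJ)/def2-TZVP//B3LYP-D3(BJ)/def2-SVP, in electronic energy in the gas phase, raises the barrier, counted from the separated molecules, by 4.4 kcal/mol.

I write that down and go on to the next one.

Going from B3LYP-D3(BJ)/def2-SVP to ωB97X-D/def2-SVP//B3LYP-D3(BJ)/def2-SVP, in electronic energy in the gas phase, raises the barrier, counted from the separated molecules, by 4.6 kcal/mol.

One shift remains.

Going from B3LYP-D3(BJ)/def2-SVP to ωB97X-D/def2-TZVP//B3LYP-D3(BJ)/def2-SVP, in electronic energy in the gas phase, raises the barrier, counted from the separated molecules, by 8.9 kcal/mol.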